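The bonds to be made and broken can be read from `C[Si](C)(C)C[C:8]#[N+:9][CH-:6]/[CH:4]=[CH:5]\[CH3:1]>>C[Si](C)(C)C/[CH:8]=[N:9]/[CH:6]=[CH:4]\[CH:5]=[CH2:1]`: H1-C8 forms and H1-C1 breaks. As drawn, from left to right, this step is a [1,6] shift of hydrogen from a methyl group, cis to the dipole on the far carbon of the vinyl group, to the nitrile carbon of a C-vinyl nitrile ylide, giving a 2-azatriene. H1 leaves the methyl carbon C1 at one end of a chain and arrives at the nitrile carbon C8, which carries the trimethylsilylmethyl group. Between these two carbons the chain runs through C5, C4, C6 and N9. Along it, C1-C5 rises to a double bond, C4-C6 rises to a double bond, C5-C4 drops to a single bond and C8-N9 drops from a triple to a double bond. The product as drawn holds three double bonds, and the formal charges on N9 and C6 of the reactant are gone. The saddle point and the minima on both sides were optimised at B3LYP-D3(BJ)/def2-SVP in the gas phase, and each other level below is a single point on those geometries. How high is the barrier of this step, what is its reaction energy, and how far do these numbers differ from level to level?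

What follows is electronic energy at B3LYP-D3(BJ)/def2-SVP in the gas phase, with each barrier counted from the reactant at its lowest located minimum, wherever nothing else is named. The step faces a barrier that comes to 11.5 kcal/mol in electronic energy above the reactant at its lowest located minimum at B3LYP-D3(BJ)/def2-SVP in the gas phase. From end to end it shows a reaction energy of -23.0 kcal/mol in electronic energy between the reactant and the product, each at its lowest located minimum at B3LYP-D3(BJ)/def2-SVP in the gas phase.

The first single point keeps the basis set of the optimisation and yields a barrier that comes to 15.9 kcal/mol in electronic energy above the reactant at its lowest located minimum at B3LYP/def2-SVP//B3LYP-D3(BJ)/def2-SVP in the gas phase. For the step from end to end it has a reaction energy of -23.1 kcal/mol in electronic energy between the reactant and the product, each at its lowest located minimum at B3LYP/def2-SVP//B3LYP-D3(BJ)/def2-SVP in the gas phase. From B3LYP-D3(BJ)/def2-SVP to B3LYP/def2-SVP//B3LYP-D3(BJ)/def2-SVP the barrier, counted from the reactant at its lowest located minimum, rises by 4.4 kcal/mol; both barriers are in electronic energy in the gas phase.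

The next single point pairs the functional of the optimisation with another basis set, and the step then meets a barrier that comes to 12.9 kcal/mol in electronic energy above the reactant at its lowest located minimum at B3LYP-D3(BJ)/def2-TZVP//B3LYP-D3(BJ)/def2-SVP in the gas phase. Beside this barrier stands a reaction energy of -24.2 kcal/mol in electronic energy between the reactant and the product, each at its lowest located minimum at B3LYP-D3(BJ)/def2-TZVP//B3LYP-D3(BJ)/def2-SVP in the gas phase. From B3LYP-D3(BJ)/def2-SVP to B3LYP-D3(BJ)/def2-TZVP//B3LYP-D3(BJ)/def2-SVP the barrier, counted from the reactant at its lowest located minimum, rises by 1.4 kcal/mol; both barriers are in electronic energy in the gas phase.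

A different functional with that same basis set yields a barrier that comes to 11.3 kcal/mol in electronic energy above the reactant at its lowest located minimum at PBE0-D3(BJ)/def2-TZVP//B3LYP-D3(BJ)/def2-SVP in the gas phase. Its companion is a reaction energy of -24.1 kcal/mol in electronic energy between the reactant and the product, each at its lowest located minimum at PBE0-D3(BJ)/def2-TZVP//B3LYP-D3(BJ)/def2-SVP in the gas phase. From B3LYP-D3(BJ)/def2-SVP to PBE0-D3(BJ)/def2-TZVP//B3LYP-D3(BJ)/def2-SVP the barrier, counted from the reactant at its lowest located minimum, moves by 0.2 kcal/mol: the two values count as about the same; both barriers are in electronic energy in the gas phase.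

A further functional, with a basis set of its own, delivers a barrier that comes to 13.6 kcal/mol in electronic energy above the reactant at its lowest located minimum at M06-2X/6-311+G(d,p)//B3LYP-D3(BJ)/def2-SVP in the gas phase. Next to it the calculation places a reaction energy of -26.7 kcal/mol in electronic energy between the reactant and the product, each at its lowest located minimum at M06-2X/6-311+G(d,p)//B3LYP-D3(BJ)/def2-SVP in the gas phase. From B3LYP-D3(BJ)/def2-SVP to M06-2X/6-311+G(d,p)//B3LYP-D3(BJ)/def2-SVP the barrier, counted from the reactant at its lowest located minimum, rises by 2.1 kcal/mol; both barriers are in electronic energy in the gas phase.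

The last level goes back to the basis set of the optimisation, with yet another functional, and yields a barrier that comes to 11.7 kcal/mol in electronic energy above the reactant at its lowest located minimum at ωB97X-D/def2-SVP//B3LYP-D3(BJ)/def2-SVP in the gas phase. The step from end to end then comes with a reaction energy of -24.6 kcal/mol in electronic energy between the reactant and the product, each at its lowest located minimum at ωB97X-D/def2-SVP//B3LYP-D3(BJ)/def2-SVP in the gas phase. From B3LYP-D3(BJ)/def2-SVP to ωB97X-D/def2-SVP//B3LYP-D3(BJ)/def2-SVP the barrier, counted from the reactant at its lowest located minimum, moves by 0.2 kcal/mol: the two values count as about the same; both barriers are in electronic energy in the gas phase.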